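`FC(F)(F)/[CH:8]=[CH:5]/[CH:2]=[CH2:9].C1CC1[CH:3]=[O:1]`

Which bonds have to be made and broken among C9, C3, C8 and O1 can be read from the reaction as drawn: `FC(F)(F)/[CH:8]=[CH:5]/[CH:2]=[CH2:9].C1CC1[CH:3]=[O:1]>>FC(F)(F)[C@H:8]1[CH:5]=[CH:2][CH2:9][C@@H:3](C2CC2)[O:1]1`. The step drawn here, read from left to right, is a hetero-Diels-Alder reaction of a diene with a heterodienophile. On the left stand two molecules. The diene `FC(F)(F)/[CH:8]=[CH:5]/[CH:2]=[CH2:9]` is an open chain of four carbons, C8, C5, C2 and C9, with double bonds at C5-C8 and C9-C2; C9 is a methylene end, and C8, the other end, carries a trifluoromethyl group, with the C5-C8 double bond drawn trans. The heterodienophile `C1CC1[CH:3]=[O:1]` is an aldehyde: C3 is its carbonyl carbon, O1 its carbonyl oxygen, and a cyclopropyl group sits on C3. On the right stands one molecule, `FC(F)(F)[C@H:8]1[CH:5]=[CH:2][CH2:9][C@@H:3](C2CC2)[O:1]1`, a six-membered ring of five carbons and one oxygen. Two new single bonds close that ring: C9-C3 forms between the methylene end and the carbonyl carbon, and C8-O1 forms between the other diene end and the carbonyl oxygen. No atom leaves a bonded partner altogether; what is gone are three double bonds. C3-O1 drops to a single bond, C9-C2 and C5-C8 each drop to a single bond as well, and C2-C5 rises to a double bond, the one double bond of the product. Both C3 and C8 are stereocentres in the product, their configurations fixed in the drawing. In this class two molecules become one; the geometries, the harmonic frequencies and the energies all come from one level, B3LYP-D3(BJ)/def2-SVP in the gas phase; the two reaction energies told here are taken between the separate, relaxed molecules of the two sides, as the product side's energy less the reactant side's; 298.15 K, every species an ideal gas at 1 atm. The electronic reaction energy of this step, -22.6 kcal/mol, becomes -3.9 kcal/mol in free energy: the correction amounts to +18.7 kcal/mol. Two molecules end as one, so free motion has turned into vibration: the entropy term alone comes to +15.3 kcal/mol; zero-point energy and thermal enthalpy make up the other +3.4 kcal/mol of the correction. Whatever the class, over 22,021 computed steps in which two molecules become one, the largest with 28 non-hydrogen atoms, the median correction is +18.1 kcal/mol, four in five from +16.1 kcal/mol to +19.7 kcal/mol; a step of an unknown class can go by this: add 18.1 kcal/mol to its electronic reaction energy, give or take 2.0 kcal/mol. That margin comes from the classes counted, most of them cycloadditions, and does not hold for every class: many steps that join two molecules add only about 15 kcal/mol. Set apart as this class, 648 counted steps show a median correction of +18.7 kcal/mol, with +17.1 kcal/mol to +19.4 kcal/mol for four in five; this step lies inside that range. The finer rule puts the reaction energy in free energy of a further step of the class at its electronic reaction energy plus 18.7 kcal/mol, margin 1.6 kcal/mol (how far that range reaches from its median); a margin here is on the correction alone, not on the reaction energy's own accuracy. Here the rule by the count of molecules yields -4.5 kcal/mol and the calculation -3.9 kcal/mol: a gap of 0.6 kcal/mol, inside that rule's margin of 2.0 kcal/mol. The class's rule on this step: -22.6 kcal/mol plus 18.7 kcal/mol gives -3.9 kcal/mol, which is the computed value to the tenth; of the two the class's rule lands nearer.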